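Picture what the forecaster had in front of it: two drawn molecules, the bonds that change, and the method to be used. What did it lack? Every number of the calculation. Look at the drawings with me. Partner A is `[CH2:9]=[N+:5]([O-:6])c1ccccc1`, which bears N5, O6 and C9, and partner B is `[CH:3]#[C:4]C(F)(F)F`, which bears C3 and C4. In partner A the nitrogen N5 carries a phenyl ring, a formally negative oxygen O6 and a terminal methylene carbon C9. In partner B the carbon C4 carries the trifluoromethyl group, and C3 carries only a hydrogen. The product is `FC(F)(F)[C:4]1=[CH:3][CH2:9][N:5](c2ccccc2)[O:6]1`, a ring of five atoms as drawn. C9-C3 forms and O6-C4 forms, and no bond is cut outright.

How did the reasoning run from there? The forecaster reasoned that the trifluoromethyl group would pull down the empty orbital of the alkyne. It reasoned that the dipole would then act as the giving side, and that the frontier gap would be narrowed. An unsubstituted methylene end was thought to be quite reactive, so a barrier of middling height was expected. The forecaster argued that C3 would be the more electrophilic and more exposed carbon of the alkyne. The carbon-carbon contact should therefore be the shorter of the two at the saddle point, and the oxygen contact to C4 should be the longer. With both contacts still stretched and the ring already closing, the forecaster concluded that the saddle point would be central on the path.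

Now you can turn to the optimised structure, and geometry comes before energy. The five reacting atoms close a ring at the saddle point, which has a single imaginary frequency of 354i cm-1. Where does the carbon-carbon contact stand? The calculation finds C9-C3 at 2.25 Å at the transition state. On this distance, the forecast of 2.20 Å for C9-C3 is 0.05 Å shorter than the calculated value and counts as a hit. And the oxygen contact? The same structure has O6-C4 at 2.14 Å. The forecast of 2.35 Å for O6-C4 is 0.21 Å longer than the calculated value. The guess that the carbon-carbon contact would be the shorter of the two does not hold.

Before you ask how far the bonds have come, one convention is needed: bond orders are Wiberg bond orders in the IAO basis and charges are IAO charges, at B3LYP-D3(BJ)/def2-SVP. With that settled, C9-C3 has covered 29% of the way to its product bond order at the transition state, and O6-C4 has covered 24% of the way to its product bond order. Put side by side, the bond order of C9-C3 at the transition state, 0.31, and that of O6-C4, 0.27, are about the same. Does charge pass between the two molecules? In the computed structure partner A has given up 0.09 e of charge at the transition state. As to the place of the saddle point on the path, the blind forecast that the transition state would be central does not hold: the saddle point is early.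

What remains is the height of the climb, and here too a convention goes in front: the level is ωB97M-V/def2-TZVP//B3LYP-D3(BJ)/def2-SVP in the gas phase and the energies are given in electronic energy, unless something else is named; a barrier is counted from the separated molecules. The geometry method by itself yields a barrier in electronic energy above the separated molecules at B3LYP-D3(BJ)/def2-SVP in the gas phase that comes to 0.3 kcal/mol. How is that made up? The 7.5 kcal/mol of electronic energy to distort partner A, the 8.8 kcal/mol of electronic energy to distort partner B and the electronic interaction energy of -16.0 kcal/mol between them add up to the barrier of 0.3 kcal/mol in electronic energy above the separated molecules at B3LYP-D3(BJ)/def2-SVP in the gas phase. For the whole step the computation returns a -57.9 kcal/mol reaction energy in electronic energy between the separate, relaxed molecules of the two sides at ωB97M-V/def2-TZVP//B3LYP-D3(BJ)/def2-SVP in the gas phase. The refined energies on the same geometry yield a barrier in electronic energy above the separated molecules at ωB97M-V/def2-TZVP//B3LYP-D3(BJ)/def2-SVP in the gas phase that comes to 5.5 kcal/mol. For the barrier, then, the blind forecast of 14.0 kcal/mol for the barrier in electronic energy above the separated molecules at ωB97M-V/def2-TZVP//B3LYP-D3(BJ)/def2-SVP in the gas phase lies 8.5 kcal/mol over the calculated value.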